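`COc1ccc([S-:5])cc1.C[S:9](=O)(=O)[N:8]1C[CH2:2]1`

Student: When people quote "the barrier" of a step like this one, which number do they mean?

Tutor: Let us look at the two molecules before we touch any number. The first is a benzene ring with a methoxy group on one carbon and, on the carbon opposite, a negatively charged sulfur, S5. The second molecule holds a three-membered ring of one nitrogen and two carbons. The nitrogen of that ring is N8; it carries a methylsulfonyl group through S9, and the methylene carbon C2 is bonded to it. Here is the whole step as drawn: `COc1ccc([S-:5])cc1.C[S:9](=O)(=O)[N:8]1C[CH2:2]1>>COc1ccc([S:5][CH2:2]C[N-:8][S:9](C)(=O)=O)cc1`

Read across the arrow, the new bond S5-C2 forms and the ring bond C2-N8 breaks. The negative charge now stands on N8, and the sulfonyl group stays on that nitrogen. The methoxy group stays on its ring.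

The step drawn here, read from left to right, is a ring opening of an aziridine by an anionic nucleophile.

One saddle point lies between these two ends, and several questions are open about it. How high is it? From where is its height counted? What happens to that height when the method for the energy changes, and when the surrounding medium changes?

Now to the height itself. What follows is electronic energy at ωB97M-V/def2-TZVP on geometries from B3LYP-D3(BJ)/ma-def2-SVP (with p functions on hydrogen) in a conductor-like polarizable continuum model of methanol wherever nothing else is named, with each barrier counted from the separated molecules; the geometries were optimised in that medium too. The calculation finds a barrier of 12.8 kcal/mol in electronic energy above the separated molecules at ωB97M-V/def2-TZVP//B3LYP-D3(BJ)/ma-def2-SVP (with p functions on hydrogen) in a conductor-like polarizable continuum model of methanol.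

That count begins with the two molecules apart. They also form a complex, the minimum at the reactant end of the path, and this minimum is a starting point of its own. The same saddle point has a barrier of 18.6 kcal/mol in electronic energy above the complex of the two partners at ωB97M-V/def2-TZVP//B3LYP-D3(BJ)/ma-def2-SVP (with p functions on hydrogen) in a conductor-like polarizable continuum model of methanol. How far apart do the two zeros lie for the method that produced the geometries? Counted from the complex of the two partners the barrier in electronic energy at B3LYP-D3(BJ)/ma-def2-SVP (with p functions on hydrogen) in a conductor-like polarizable continuum model of methanol is 7.1 kcal/mol higher than counted from the separated molecules. Keep basis-set superposition in mind: with a double-zeta basis, partners that sit close use each other's basis functions, so the complex and the saddle point both come out a few kcal/mol too low relative to the separated molecules.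

Now hold the structures fixed and change the method for the energy. Keeping the structures of the saddle point and of the minima on both sides as B3LYP-D3(BJ)/ma-def2-SVP (with p functions on hydrogen) gave them, the barrier in electronic energy above the separated molecules in a conductor-like polarizable continuum model of methanol is 9.8 kcal/mol at B3LYP-D3(BJ)/ma-def2-SVP (with p functions on hydrogen), 15.2 kcal/mol at M06-2X/def2-TZVP, 11.3 kcal/mol at PBE0-D3(BJ)/def2-TZVP, 14.5 kcal/mol at ωB97X-D/def2-TZVP and 12.8 kcal/mol at ωB97M-V/def2-TZVP.

The last thing to vary is the surrounding medium, on unchanged geometries. Going from the gas phase to a conductor-like polarizable continuum model of dichloromethane at B3LYP-D3(BJ)/ma-def2-SVP (with p functions on hydrogen), both on the geometries optimised in a conductor-like polarizable continuum model of methanol, in electronic energy, raises the barrier, counted from the separated molecules, by 13.4 kcal/mol. Next, going from the gas phase to a conductor-like polarizable continuum model of methanol at B3LYP-D3(BJ)/ma-def2-SVP (with p functions on hydrogen), both on the geometries optimised in a conductor-like polarizable continuum model of methanol, in electronic energy, raises the barrier, counted from the separated molecules, by 14.8 kcal/mol. Finally, going from the gas phase to a conductor-like polarizable continuum model of water at B3LYP-D3(BJ)/ma-def2-SVP (with p functions on hydrogen), both on the geometries optimised in a conductor-like polarizable continuum model of methanol, in electronic energy, raises the barrier, counted from the separated molecules, by 15.1 kcal/mol.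

Where does the step lead? This step shows a reaction energy of -17.6 kcal/mol in electronic energy between the minima at the two ends of the path at B3LYP-D3(BJ)/ma-def2-SVP (with p functions on hydrogen) in a conductor-like polarizable continuum model of methanol. The path has a reaction energy of -19.4 kcal/mol in electronic energy between the minima at the two ends of the path at ωB97M-V/def2-TZVP//B3LYP-D3(BJ)/ma-def2-SVP (with p functions on hydrogen) in a conductor-like polarizable continuum model of methanol.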